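In `COC[C:5]([N-:4][N+:6]#[C:2]C)=[O:1]>>COC[c:5]1[n:4][n:6][c:2](C)[o:1]1` the bond to be made is C2-O1, and no bond has to be broken outright. As drawn, from left to right, this step is a ring closure of an N-acyl nitrile imine to a 1,3,4-oxadiazole.

Where do the formal charges stand in the reactant? N4 carries the negative charge and N6 the positive one. These two nitrogens are bonded to each other, and the molecule as a whole is neutral. N6 is joined to C2 by a triple bond, and N4 is joined to C5 by a single bond.

What sits at the two carbons? C2 bears a methyl group, and N6 is its one other neighbour. C5 is the carbonyl carbon: it has a double bond to O1, a single bond to N4, and a methoxymethyl group as its third substituent. Neither group has a bond that changes as drawn.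

How can C2 reach O1? The atoms O1, C5, N4, N6 and C2 make up an open chain of five, with O1 at one end and C2 at the other, so C2-O1 closes a ring.

What happens to the bonds already present? The product can be drawn with localised bonds, and the changes are read from that drawing. C5-O1 drops to a single bond. N4-C5 rises to a double bond. C2-N6, a triple bond in the reactant, drops to a double bond.

What is new in the product? It has a five-membered ring with O1 bonded to two carbons, and it carries no formal charges.

Electronic energies in the gas phase, barriers from the reactant at its lowest located minimum; both levels on geometries from B3LYP-D3(BJ)/def2-SVP. At B3LYP-D3(BJ)/def2-SVP this step's barrier is 7.1 kcal/mol, at ωB97M-V/def2-TZVP 5.1 kcal/mol: a move by -2.0 kcal/mol. That move has a median of -1.6 kcal/mol in its class (97 steps computed alike) and runs from -2.3 kcal/mol to -1.4 kcal/mol in eight of ten: this step lies inside that span. Add the class's median to a barrier at B3LYP-D3(BJ)/def2-SVP: in eight of ten or more of these steps the sum lay within 0.7 kcal/mol of the barrier at ωB97M-V/def2-TZVP; on a next step of the class allow for as much. For this step too the sum came within the allowance: 5.5 kcal/mol, 0.4 kcal/mol from its barrier at ωB97M-V/def2-TZVP; with nothing added the two barriers lie 2.0 kcal/mol apart; this step is one of the 97 steps counted.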